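Look first at the groups around the reacting atoms in `N#C[C:6](=[CH2:2])[CH-:3][N+:7]#[C:1]c1cccc(Cl)c1>>N#C[C:6]1=[CH:3][N:7]=[C:1](c2cccc(Cl)c2)[CH2:2]1`. A cyano group sits on C6, the methylene end C2 is double-bonded to C6, and a meta-chlorophenyl ring sits on C1. The step drawn here, read from left to right, is a 1,5-electrocyclisation of a C-vinyl nitrile ylide.

What is the molecule on the left? It is an open chain with two formal charges: a minus on C3, which bears one hydrogen and links C6 to N7, and a plus on N7, which is triple-bonded to C1. And on the right? A neutral molecule built on a five-membered ring of four carbons and one nitrogen.

Which bond is new? C1-C2 forms; it joins the two ends of the chain, so the ring closes. What is gone? No atom leaves its partner: the change lies in the multiple bonds. C1-N7 drops to a double bond, C6-C2 drops to a single bond, and C3-C6 rises to a double bond. Now look at the neighbours on the right, and you see that C1 is bonded to N7, C2 and the chlorophenyl ring, while C6 is bonded to C2, C3 and the cyano group.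

The comparison is of electronic energies in the gas phase; reaction energies are differences between the reactant and the product, each at its lowest located minimum; the two levels differ in how the energy is computed, not in the structures: the geometries are those of B3LYP-D3(BJ)/def2-SVP. For this step the calculation gives a reaction energy of -50.6 kcal/mol at M06-2X/def2-TZVP and of -53.6 kcal/mol at ωB97M-V/def2-TZVP: a shift of -3.0 kcal/mol. In this class, with 145 steps counted, the shift has its median at -3.9 kcal/mol; -4.3 kcal/mol to -3.1 kcal/mol holds eight of ten; this step, one of those counted, lies over that span. For a further step in this class, take 3.9 kcal/mol off its reaction energy at M06-2X/def2-TZVP to estimate the one at ωB97M-V/def2-TZVP, allowing 0.8 kcal/mol (how far that span reaches from its median); it is the shift's spread that the margin measures: how near either level comes to the true value is another matter. On this step: -50.6 kcal/mol less 3.9 kcal/mol gives -54.5 kcal/mol; the calculation at ωB97M-V/def2-TZVP has -53.6 kcal/mol; the difference, 0.9 kcal/mol, is outside the margin; if the 3.9 kcal/mol is left out, the gap comes to 3.0 kcal/mol.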